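What has to be made and broken in `C/[CH:6]=[CH:4]/[CH:3]=[CH2:8].c1cc(C[CH:9]=[O:7])co1>>C[C@@H:6]1[CH:4]=[CH:3][CH2:8][C@H:9](Cc2ccoc2)[O:7]1`? I read it off the labels. C8-C9 forms, and C6-O7 forms. Nothing breaks outright. C8 is the methylene end of the diene, and C6 is the end with the methyl group. C9 is the aldehyde carbon and O7 is its oxygen. Now the bonds that stay. C9-O7 drops to a single bond. C8-C3 drops to a single bond. C4-C6 drops to a single bond. C3-C4 rises to a double bond. I count the product ring: O7, C6, C4, C3, C8, C9. That makes six atoms, with one double bond left. The furan ring stays outside, on the methylene next to C9.

The step drawn here, read from left to right, is a hetero-Diels-Alder reaction of a diene with a heterodienophile.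

Between the two sides lies a saddle point. There the reacting atoms form a ring of six atoms, and the shape is endo. I fix the geometries now: the saddle point and the minima on both sides are optimised at B3LYP-D3(BJ)/def2-SVP, and every other level is a single point on them. Two questions stay open. How high is the barrier? How far does the number differ from level to level?

I start at the geometry's own level. The level is B3LYP-D3(BJ)/def2-SVP in the gas phase, the energies are given in electronic energy and a barrier is counted from the separated molecules, unless something else is named. The climb comes out as a 16.1 kcal/mol barrier in electronic energy above the separated molecules at B3LYP-D3(BJ)/def2-SVP in the gas phase. Beside it I write a reaction energy that comes to -27.4 kcal/mol in electronic energy between the separate, relaxed molecules of the two sides at B3LYP-D3(BJ)/def2-SVP in the gas phase.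

Now I take the dispersion term out and keep the basis set. That gives a 27.1 kcal/mol barrier in electronic energy above the separated molecules at B3LYP/def2-SVP//B3LYP-D3(BJ)/def2-SVP in the gas phase. With it comes a reaction energy that comes to -20.5 kcal/mol in electronic energy between the separate, relaxed molecules of the two sides at B3LYP/def2-SVP//B3LYP-D3(BJ)/def2-SVP in the gas phase. At B3LYP-D3(BJ)/def2-SVP, in electronic energy, the D3(BJ) dispersion term lowers the barrier, counted from the separated molecules, by 11.0 kcal/mol.

Next I put the dispersion term back and change the basis set. This single point gives a 15.2 kcal/mol barrier in electronic energy above the separated molecules at B3LYP-D3(BJ)/6-31G(d)//B3LYP-D3(BJ)/def2-SVP in the gas phase. Its partner is a reaction energy that comes to -27.7 kcal/mol in electronic energy between the separate, relaxed molecules of the two sides at B3LYP-D3(BJ)/6-31G(d)//B3LYP-D3(BJ)/def2-SVP in the gas phase. Set against B3LYP-D3(BJ)/def2-SVP, B3LYP-D3(BJ)/6-31G(d)//B3LYP-D3(BJ)/def2-SVP moves the barrier, counted from the separated molecules, by 0.9 kcal/mol: the two values count as about the same; both barriers are in electronic energy in the gas phase.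

One more move: I keep that basis set and change the functional. The final single point gives an 18.4 kcal/mol barrier in electronic energy above the separated molecules at M06-2X/6-31G(d)//B3LYP-D3(BJ)/def2-SVP in the gas phase. Next to it stands a reaction energy that comes to -34.4 kcal/mol in electronic energy between the separate, relaxed molecules of the two sides at M06-2X/6-31G(d)//B3LYP-D3(BJ)/def2-SVP in the gas phase. Set against B3LYP-D3(BJ)/def2-SVP, M06-2X/6-31G(d)//B3LYP-D3(BJ)/def2-SVP raises the barrier, counted from the separated molecules, by 2.3 kcal/mol; both barriers are in electronic energy in the gas phase.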